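In `CC(=O)[CH:2]=[N+:9]=[N-:8].Fc1c(F)c(F)c(C[C:6]#[CH:5])c(F)c1F>>CC(=O)[C@H:2]1[N:9]=[N:8][C:6](Cc2c(F)c(F)c(F)c(F)c2F)=[CH:5]1`, an acetyl group sits on C2, the carbon end of the chain of C2, N9 and N8, and C2 also carries one hydrogen. On the other partner, C5 is the terminal alkyne carbon with its hydrogen, and C6 carries a methylene group. That methylene group links C6 to a benzene ring with five fluorine atoms. Two bonds form, C2-C5 and N8-C6. In the product, C2, N9, N8, C6 and C5 make up a five-membered ring. C2-N9 drops to a single bond, and C5-C6, triple on the left, is double on the right. The step drawn here, read from left to right, is a 1,3-dipolar cycloaddition of a diazo compound to an alkyne.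

The saddle point and the minima on both sides were optimised at B3LYP-D3(BJ)/def2-SVP in the gas phase, and every other level in this discussion is a single point on those structures. At the saddle point the reacting atoms form a ring of five atoms, and the arrangement is s-trans: the carbonyl oxygen lies on the side of its bond to C2 away from the double bond C2-N9. How high is the barrier to this step, and what is the reaction energy? How far does each number differ from level to level on the same structures?

The level is B3LYP-D3(BJ)/def2-SVP in the gas phase, the energies are given in electronic energy and a barrier is counted from the separated molecules, unless something else is named. For the optimised structures the calculation gives a barrier that comes to 12.5 kcal/mol in electronic energy above the separated molecules at B3LYP-D3(BJ)/def2-SVP in the gas phase. End to end, the step shows a -49.1 kcal/mol reaction energy in electronic energy between the separate, relaxed molecules of the two sides at B3LYP-D3(BJ)/def2-SVP in the gas phase.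

Two levels keep the basis set of the geometry's own level and change the functional. Take B3LYP/def2-SVP. Here the computed step carries a barrier that comes to 21.4 kcal/mol in electronic energy above the separated molecules at B3LYP/def2-SVP//B3LYP-D3(BJ)/def2-SVP in the gas phase. Its end-to-end figure is a -41.1 kcal/mol reaction energy in electronic energy between the separate, relaxed molecules of the two sides at B3LYP/def2-SVP//B3LYP-D3(BJ)/def2-SVP in the gas phase. From B3LYP-D3(BJ)/def2-SVP to B3LYP/def2-SVP//B3LYP-D3(BJ)/def2-SVP the barrier, counted from the separated molecules, rises by 8.9 kcal/mol; both barriers are in electronic energy in the gas phase.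

Now take ωB97X-D/def2-SVP. The same structures then carry a barrier that comes to 15.9 kcal/mol in electronic energy above the separated molecules at ωB97X-D/def2-SVP//B3LYP-D3(BJ)/def2-SVP in the gas phase. End to end stands a -55.2 kcal/mol reaction energy in electronic energy between the separate, relaxed molecules of the two sides at ωB97X-D/def2-SVP//B3LYP-D3(BJ)/def2-SVP in the gas phase. From B3LYP-D3(BJ)/def2-SVP to ωB97X-D/def2-SVP//B3LYP-D3(BJ)/def2-SVP the barrier, counted from the separated molecules, rises by 3.4 kcal/mol; both barriers are in electronic energy in the gas phase.

Two levels remain, and they keep the functional of the geometry's own level and change the basis set. With B3LYP-D3(BJ)/6-31G(d), the computed step carries a barrier that comes to 10.8 kcal/mol in electronic energy above the separated molecules at B3LYP-D3(BJ)/6-31G(d)//B3LYP-D3(BJ)/def2-SVP in the gas phase. Its end-to-end figure is a -52.8 kcal/mol reaction energy in electronic energy between the separate, relaxed molecules of the two sides at B3LYP-D3(BJ)/6-31G(d)//B3LYP-D3(BJ)/def2-SVP in the gas phase. From B3LYP-D3(BJ)/def2-SVP to B3LYP-D3(BJ)/6-31G(d)//B3LYP-D3(BJ)/def2-SVP the barrier, counted from the separated molecules, falls by 1.7 kcal/mol; both barriers are in electronic energy in the gas phase.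

The remaining one is B3LYP-D3(BJ)/def2-TZVP. On these structures the calculation assigns a barrier that comes to 16.6 kcal/mol in electronic energy above the separated molecules at B3LYP-D3(BJ)/def2-TZVP//B3LYP-D3(BJ)/def2-SVP in the gas phase. End to end, the step shows a -42.3 kcal/mol reaction energy in electronic energy between the separate, relaxed molecules of the two sides at B3LYP-D3(BJ)/def2-TZVP//B3LYP-D3(BJ)/def2-SVP in the gas phase. From B3LYP-D3(BJ)/def2-SVP to B3LYP-D3(BJ)/def2-TZVP//B3LYP-D3(BJ)/def2-SVP the barrier, counted from the separated molecules, rises by 4.1 kcal/mol; both barriers are in electronic energy in the gas phase. Outside that comparison, ωB97M-V/def2-TZVP, which benchmarks usually find more accurate, gives this step a barrier of 17.1 kcal/mol and a reaction energy of -50.9 kcal/mol on the same geometries.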